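How high is the barrier for turning about this one bond? Here is the molecule: `c1[cH:6][c:2]([c:10](cc1)[O:8]C)-[c:3]1[cH:9][nH]c2[c:4]1[cH:7]c(-c1cc(C(N(C)C)=O)cnc1)cn2`. The bond C2-C3 joins a benzene ring, at C2, to the five-membered ring of a fused azaindole, at C3. A pyridine carrying a dimethyl amide hangs off the six-membered ring, far from that bond, and I leave it out of the story from here. The step is a turn around the bond linking two aromatic rings, through the flat form. The labels matter in what follows, and I keep them on a scrap of paper beside the drawing. Around C2-C3, C4 belongs to a fused ring, C9 bears a hydrogen, C10 bears a methoxy group and C6 bears a hydrogen. Going through the plane brings C10 past C9 and C6 past C4. The energies and geometries were taken from OrbMol v2 (a neural network potential).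

Before any numbers, the blind forecast, which saw only this drawing and the motion. The forecaster weighed a weak conjugation across the bond, which favoured flatness, against contact at the edges, which pushed the other way. On the methoxy side it judged the crossing mild: the outer angles of the five-membered ring splay outward and leave room, and O8 might even accept a weak contact from the polarised H9. The real cost, it reasoned, lay on the opposite edge, where H6 points at H7 in a clash of hydrogen against hydrogen that set the barrier, and that splayed angles and some buckling could partly relieve. The distant pyridyl amide it treated as a spectator. For the start it pictured the rings twisted a little beyond an unsubstituted aryl at this position, with the methoxy adding bulk while the open five-membered ring kept them away from perpendicular. With the methoxy kept on the easy side, it settled on a modest barrier.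

Now the numbers, geometry first. The potential approximates ωB97M-V in def2-TZVPD. At the outset the angle between the two ring planes is about 35°, at the top 1°, at the finish about 40°. The guess for the twist at the start, 47°, lay about 12° too wide. The torsion angle C10-C2-C3-C4 is 179° at the top. Next come the edges, where the forecast put its whole argument. On the edge where C10 faces C9, the closest contact at the top is O8···H9 at 2.14 Å. At the top, where C6 meets C4, H6···H7 is down to 1.81 Å. Then the bond itself and the angle beside it, the places to look for give. C2-C3 passes from 1.47 Å at the outset to 1.48 Å at the top and to 1.47 Å at the finish. The angle C2-C3-C4 runs from 126° through 128° at the top to 126°. Energy last. Barriers start from the starting form, in gas-phase electronic energy. The turn costs a barrier of 2.6 kcal/mol. The path started from one initial conformer. For the scorecard, on the barrier the forecaster gave 3.0 kcal/mol, which is 0.4 kcal/mol too high. The end minus the start comes to 0.1 kcal/mol, and the two count as level. Only this passage was computed, not the one that brings C10 past C4.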